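The forecaster had the drawing of the two molecules, the list of bonds that change, the level and the medium, and it had none of the numbers. The step as drawn: `C=CC[N+:7](=[CH2:2])[O-:1].Fc1ccc([C:6]#[CH:3])cc1>>C=CC[N:7]1[CH2:2][C:6](c2ccc(F)cc2)=[CH:3][O:1]1`. The step drawn here, read from left to right, is a 1,3-dipolar cycloaddition of a nitrone to an alkyne. Partner A is `C=CC[N+:7](=[CH2:2])[O-:1]`, which bears O1, C2 and N7, and partner B is `[CH:3]#[C:6]c1ccc(F)cc1`, which bears C3 and C6.

On the left side, N7 carries O1, the methylene carbon C2 and an allyl group. N7 has the formal plus charge and O1 the formal minus charge. Partner B is a terminal alkyne: C3 is the end carbon with its hydrogen, and C6 holds the benzene ring, which has its fluorine para to the alkyne. On the right side, C2-C6 forms and O1-C3 forms, so a ring of five atoms closes: N7, C2, C6, C3 and O1. C2-N7 drops to a single bond. The triple bond C6-C3 ends as a double bond inside the ring, and the allyl group stays on N7 as it was drawn.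

From these structures the forecaster worked toward the two new distances, the look of the transition state and the height of the barrier. The forecaster mistook C2 for the more nucleophilic end of partner A, which in a nitrone is the oxygen, O1. It thought, probably wrongly, that C6 would be the electrophilic alkyne carbon, conjugated with the ring; in such an aryl alkyne that role usually falls to the end carbon, C3. The forecaster concluded that the carbon-carbon bond would form ahead of the carbon-oxygen bond. A shorter C2-C6 distance than O1-C3 distance was therefore expected at the transition state. The forecaster argued that an alkyne should face a higher barrier than a matching alkene. It assumed that an aryl alkyne with only a para fluorine would get little electronic help. The binding of the complex of the two partners should add a further cost to overcome. The forecaster reasoned that trading two pi bonds for two sigma bonds and a new ring would release a lot of energy. It concluded that the transition state should be early.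

Now the computed saddle point, starting with the carbon-carbon contact. The optimised structure has a C2-C6 distance of 2.24 Å at the transition state. The forecast of 2.15 Å for C2-C6 turned out 0.09 Å too short, which counts as a hit. At the oxygen end of the forming ring, the same structure has an O1-C3 distance of 2.06 Å. The forecast of 2.35 Å for O1-C3 turned out 0.29 Å too long. The guess that C2-C6 would be shorter than O1-C3 at the transition state did not hold. At the far end of the path, the finished ring has a C2-C6 distance of 1.52 Å at the product end of the path and an O1-C3 distance of 1.36 Å.

Distances are one measure, and the bonding is another. Here bond orders are Wiberg bond orders in the IAO basis and charges are IAO charges, at B3LYP-D3(BJ)/def2-SVP. The new links stand at a C2-C6 bond order of 0.31 at the transition state and an O1-C3 bond order of 0.34. The bonds of the two partners stand at a C2-N7 bond order of 1.42, a C6-C3 bond order of 2.44 and an N7-O1 bond order of 1.22. C2-C6 has made 31% of its change in bond order, and O1-C3 has made 31% of its change in bond order. At the transition state, C2-C6 and O1-C3 are about equally far along. Along the path the bonds change in one stage. On the place of the saddle point along the path, the blind forecast that the transition state would be early holds: the transition state is early.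

The cost of reaching that shape comes next. Unless the sentence names something else, read every energy as electronic energy at ωB97M-V/def2-TZVP on geometries from B3LYP-D3(BJ)/def2-SVP in the gas phase and every barrier as measured from the complex of the two partners. The electronic distortion energy of partner B at B3LYP-D3(BJ)/def2-SVP in the gas phase, 11.1 kcal/mol, is smaller than that of partner A, 12.5 kcal/mol. The 12.5 kcal/mol of electronic energy to distort partner A, the 11.1 kcal/mol of electronic energy to distort partner B and the electronic interaction energy of -15.3 kcal/mol between them add up to the barrier of 8.3 kcal/mol in electronic energy above the separated molecules at B3LYP-D3(BJ)/def2-SVP in the gas phase. From the other starting point, the calculation has a 15.6 kcal/mol barrier at B3LYP-D3(BJ)/def2-SVP in the gas phase, in electronic energy, above the complex of the two partners. The depth of the complex is no sharp number here: in a double-zeta basis close partners borrow each other's basis functions, and that lowers both the complex and the transition state by a few kcal/mol against the separated molecules. The medium can be changed as well. At B3LYP-D3(BJ)/def2-SVP, in electronic energy, the SMD (solvation model based on density) continuum model of toluene in place of the gas phase raises the barrier, counted from the separated molecules, by 1.5 kcal/mol. At B3LYP-D3(BJ)/def2-SVP, in electronic energy, the SMD (solvation model based on density) continuum model of acetonitrile in place of the gas phase raises the barrier, counted from the separated molecules, by 2.6 kcal/mol. The path ends at the finished ring, with a -45.5 kcal/mol reaction energy at ωB97M-V/def2-TZVP//B3LYP-D3(BJ)/def2-SVP in the gas phase, in electronic energy, between the minima at the two ends of the path.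

Last comes the height of the climb from the complex. The calculation gives an 18.4 kcal/mol barrier at ωB97M-V/def2-TZVP//B3LYP-D3(BJ)/def2-SVP in the gas phase, in electronic energy, above the complex of the two partners. The blind forecast of 16.0 kcal/mol for the barrier in electronic energy above the complex of the two partners at ωB97M-V/def2-TZVP//B3LYP-D3(BJ)/def2-SVP in the gas phase turned out 2.4 kcal/mol too low.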